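`O(c1c(cc2c(c1)c(N)[n:3][c:2]([N:5]1[CH2:4][CH2:8][CH:7]([CH2:9]C(NCCCC)=O)[CH2:1][CH2:6]1)n2)OC)C`

The molecule holds a quinazoline, a benzene ring fused to a pyrimidine ring, joined by a single bond from its carbon C2 to the nitrogen N5 of a piperidine ring. `O(c1c(cc2c(c1)c(N)[n:3][c:2]([N:5]1[CH2:4][CH2:8][CH:7]([CH2:9]C(NCCCC)=O)[CH2:1][CH2:6]1)n2)OC)C` No bond forms or breaks: this is a piperidine ring passing out of its chair. The atoms C1, C6, N5, C4, C8 and C7 make up the moving part, with N5 and C7 facing each other across the ring. Both energies and geometries were produced by OrbMol v2, a neural network potential. N5 is bonded to C6, C4 and C2, and C2 stands between N3 and the second nitrogen of the pyrimidine ring. The benzene ring carries two neighbouring methoxy groups, and the pyrimidine ring carries an amino group. C7 is bonded to C1, C8 and C9, a methylene group that leads to an amide carbonyl, and the amide nitrogen bears a butyl chain. The drawing leaves several questions open. Where does C9 stand on C7, and which shape does the ring reach on leaving the chair? How deep is the puckering at each point? Is N5 pyramidal or planar along the way, and does the quinazoline stay in plane with the bonds at N5? What does the climb cost, and where does the final form lie against the start? The potential imitates ωB97M-V in def2-TZVPD. In the chair, C9 on C7 is equatorial. The ring sets out as a chair and ends as a twist-boat. The ring's puckering amplitude reads 0.62 Å at the top of the barrier, against 0.57 Å in the chair and 0.76 Å in the twist-boat. The sum of the three bond angles at N5 goes from about 355° in the chair to 360° at the top of the barrier and to about 360° in the twist-boat. At the top of the barrier the departure from flat about N5-C2 comes to about 5°. The scale is gas-phase electronic energy, from the first minimum, unless noted. The ring leaves the chair by a climb of 8.4 kcal/mol in electronic energy to the saddle point, and the same step carries a free energy barrier of 8.0 kcal/mol at 298 K (Grimme's treatment of low modes). The barrier is that of one initial conformer. The twist-boat is held by a barrier of 2.7 kcal/mol in electronic energy for the way back. Counted from the start, the final form is 5.7 kcal/mol higher in electronic energy, and in free energy at 298 K, the end minus the start is 4.9 kcal/mol. This is the first leg of a ring inversion; the way on to the other chair was not computed.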